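The bonds that have to be made and broken can be read by their atom labels from `c1ccc([N+:5](=[CH2:3])[O-:8])cc1.CC/[CH:6]=[CH:2]/C=O>>CC[C@H:6]1[O:8][N:5](c2ccccc2)[CH2:3][C@@H:2]1C=O`. The step drawn here, read from left to right, is a 1,3-dipolar cycloaddition of a nitrone to an alkene.

Two bonds have to be made: C3-C2 and O8-C6. No bond is broken outright. Instead, two double bonds give way to single bonds: C3-N5 drops to a single bond, and C2-C6 drops to a single bond.

The nitrone is a small molecule with a lot happening at N5. That atom bears a phenyl ring, a double bond to C3 and a single bond to O8. It carries a formal positive charge, and O8 carries a formal negative charge. C3 is a methylene end, with two hydrogens and N5 as its only other neighbour.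

The alkene is an aldehyde with a carbon-carbon double bond, C2-C6, drawn trans. C2 bears the aldehyde group and one hydrogen, while C6 bears an ethyl group and one hydrogen. C3 of the nitrone joins C2, the carbon bearing the aldehyde group, and O8 joins C6, the carbon bearing the ethyl group.

At the saddle point, the reacting atoms C3, C2, C6, O8 and N5 form a ring of five atoms, and the transition state is exo, with the aldehyde's carbonyl group s-trans to the reacting C2-C6 double bond.

The product contains a new saturated ring of five atoms, closed by C3-C2 and O8-C6, and it has no formal charges. C2 now bears the aldehyde group and C6 the ethyl group, each at a stereocentre as drawn, and the phenyl ring stays on N5.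

Electronic energies in the gas phase, barriers from the separated molecules; both levels on geometries from B3LYP-D3(BJ)/def2-SVP. This step's barrier reads 2.0 kcal/mol at B3LYP-D3(BJ)/def2-SVP and 6.5 kcal/mol at B3LYP-D3(BJ)/def2-TZVP, a move by +4.5 kcal/mol. Of its class 299 steps are computed alike: for them that move has a median of +5.5 kcal/mol, and eight of ten lie between +4.3 kcal/mol and +6.6 kcal/mol: this step lies inside that span. A next step of this class computed alike: its barrier at B3LYP-D3(BJ)/def2-SVP plus the class's median, give or take 1.2 kcal/mol, is what to expect at B3LYP-D3(BJ)/def2-TZVP: it held in eight of ten or more of these steps. This step's own sum, 7.5 kcal/mol, misses its barrier at B3LYP-D3(BJ)/def2-TZVP by 1.0 kcal/mol: within the allowance.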